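`C/C=C/[CH:9](O)[OH:1]`

Let us start with what we can draw on the board. Both molecules have a C9 that carries two hydroxyl groups, one hydrogen, H9, and one carbon group. The hydroxyl group we watch is O1 with its hydrogen H1. In the step, H1-H9 forms, C9-H9 breaks, O1-H1 breaks and C9-O1 rises to a double bond, with the reacting atoms in a ring of four atoms at the transition state.

The one thing we change is the group on C9, directly on an atom that gives up H9. In `C/C=C/[CH:9](O)[OH:1]` that group is prop-1-enyl (trans), with an alkene carbon attached to C9. In `CCC(N)(N)[CH:9](O)[OH:1]` it is 1,1-diaminopropyl, with a saturated carbon attached to C9 that bears two amino groups.

What would the structures alone lead us to expect? The forecaster reasoned that H9 would leave C9 with hydride-like character and that positive charge would build on C9. It reasoned that the alkene would delocalize this charge and would come into conjugation with the forming carbonyl. The forecaster argued that the two nitrogens would withdraw electron density from C9 and would disfavor the loss of H9. It expected the prop-1-enyl (trans) member to have the lower barrier, and it guessed a figure for the gap.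

Energies are given in electronic energy at ωB97M-V/def2-TZVP//B3LYP-D3(BJ)/def2-SVP in the gas phase, unless something else is named, and a barrier is counted from the minimum at the reactant end of the path. The order of the pair: the blind forecast that the prop-1-enyl (trans) member would have the lower barrier holds: the barrier in electronic energy above the minimum at the reactant end of the path at ωB97M-V/def2-TZVP//B3LYP-D3(BJ)/def2-SVP in the gas phase for the 1,1-diaminopropyl member, 80.4 kcal/mol, is higher than that for the prop-1-enyl (trans) member, 72.6 kcal/mol. The blind forecast of 2.5 kcal/mol for the gap by which the prop-1-enyl (trans) member would lie below the other, both barriers taken in electronic energy above the minimum at the reactant end of the path at ωB97M-V/def2-TZVP//B3LYP-D3(BJ)/def2-SVP in the gas phase, came out 5.3 kcal/mol too small. Across the pair, the barrier in electronic energy above the minimum at the reactant end of the path at ωB97M-V/def2-TZVP//B3LYP-D3(BJ)/def2-SVP in the gas phase of the 1,1-diaminopropyl member lies 7.8 kcal/mol above that of the prop-1-enyl (trans) member.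

Now we look at each transition state, one bond at a time. Bond orders are Wiberg bond orders in the IAO basis, at B3LYP-D3(BJ)/def2-SVP. The group stands on C9. The next bond to ask about is C9-H9. The share of its change in bond order that C9-H9 has made at the transition state of the prop-1-enyl (trans) member, 69%, is larger than that at the transition state of the 1,1-diaminopropyl member, 62%. We cross the ring to the oxygen end, where the bond to ask about is O1-H1. The share of its change in bond order that O1-H1 has made at the transition state of the prop-1-enyl (trans) member, 59%, is smaller than that at the transition state of the 1,1-diaminopropyl member, 65%. We turn to H1-H9 and to the step as a whole, where the two members are about the same in the mean share of their change in bond order that the three forming and breaking bonds have made, the share of its change in bond order that H1-H9 has made and the synchronicity, all at the transition state.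

Each member also has its own internal ordering. Inside the first one on our board, at the transition state of the prop-1-enyl (trans) member, H1-H9 is less advanced than C9-H9, and at the transition state of the prop-1-enyl (trans) member, O1-H1 is further along than H1-H9. Moving across, at the transition state of the 1,1-diaminopropyl member, C9-H9 is further along than H1-H9, and at the transition state of the 1,1-diaminopropyl member, H1-H9 is less advanced than O1-H1. In that same structure, at the transition state of the 1,1-diaminopropyl member, O1-H1 and C9-H9 are about equally far along. Along the path, the transition state is central in both members.

Where does the step end? The reaction energy in electronic energy between the minima at the two ends of the path at ωB97M-V/def2-TZVP//B3LYP-D3(BJ)/def2-SVP in the gas phase for the prop-1-enyl (trans) member, -0.4 kcal/mol, is lower than that for the 1,1-diaminopropyl member, 9.9 kcal/mol.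

A further pair of barriers closes the board. The calculation shows a barrier of 67.2 kcal/mol in electronic energy above the minimum at the reactant end of the path at B3LYP-D3(BJ)/def2-SVP in the gas phase for the prop-1-enyl (trans) member. Beside it stands a barrier of 78.2 kcal/mol in electronic energy above the minimum at the reactant end of the path at B3LYP-D3(BJ)/def2-SVP in the gas phase for the 1,1-diaminopropyl member.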